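Notes on this one. Bonds to make and break in `CC(C)[CH2:1][C:2](=O)[N:4]=[N+:3]=[N-:6]>>CC(C)[CH2:1][N:4]=[C:2]=O.[N:3]#[N:6]`: C1-N4 has to form, C1-C2 has to break, and N4-N3 has to break.

Start with the reactant, `CC(C)[CH2:1][C:2](=O)[N:4]=[N+:3]=[N-:6]`. It is an acyl azide: an isobutyl group, attached through its methylene carbon C1, is bonded to the carbonyl carbon C2, and C2 carries the azide chain N4, N3, N6. As drawn, N3 bears a formal plus charge and N6 a formal minus charge. N4 is joined to C2 by a single bond and to N3 by a double bond, and N3-N6 is drawn double.

Now count neighbours atom by atom. C2 has three at the start: C1, the oxygen and N4. In the isocyanate `CC(C)[CH2:1][N:4]=[C:2]=O` it has two, the oxygen and N4, with a double bond to each, so C2-N4 rises to a double bond. N4 starts out bonded to C2 and N3 and ends up bonded to C2 and C1. C1 keeps its two hydrogens and its link to the branching carbon, and swaps C2 for N4. So the isobutyl group leaves C2 and is taken up by N4, and N3 departs from N4 in the same step.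

What departs is `[N:3]#[N:6]`, molecular nitrogen, with N3-N6 ending as a triple bond. Neither product carries a formal charge, so the plus and the minus of the drawing are gone. The branching carbon and its two methyl groups carry no label and keep their bonds, and the oxygen on C2 carries no label either. One molecule goes in and two come out.

The question now is how high the saddle point between these ends stands.

Each number in a solvent rests on single points at the gas-phase geometries, in electronic energy at B3LYP-D3(BJ)/def2-SVP, and is set against the gas phase; the barrier is counted from the minimum at the reactant end of the path; up to 0.5 kcal/mol counts as about the same. For this step the calculation finds a barrier of 35.5 kcal/mol in the gas phase. In acetonitrile the conductor-like model lowers the barrier by 1.4 kcal/mol and SMD lowers it by 0.9 kcal/mol. In toluene the conductor-like model lowers the barrier by 0.8 kcal/mol and SMD lowers it by 0.4 kcal/mol: the second counts as about the same as in the gas phase. In the conductor-like model the barrier comes out 0.6 kcal/mol lower in acetonitrile than in toluene. The charges are IAO charges.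

As drawn, the labelled atoms are the methylene carbon C1, the carbonyl carbon C2, and the azide nitrogens N4, N3 and N6 in chain order from C2; at them C1-N4 forms, C1-C2 and N4-N3 break, C2-N4 rises to a double bond, and N3-N6 ends as a triple bond.

Signs aside, the labelled atoms bear 0.42 e less charge at the transition state than at the reactant end of the path. Take 100 steps computed alike whose labelled atoms bear over 0.10 e less charge, signs aside, at the transition state: acetonitrile in the conductor-like model lowers the barrier in 31 of them, leaves it about the same in 36 and raises it in 33; this step is among the 31 with the lower barrier; in SMD acetonitrile lowers this step's barrier. B3LYP-D3(BJ)/def2-SVP puts this step's gas-phase barrier too high: on the same geometries ωB97M-V/def2-TZVP gives 26.9 kcal/mol.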